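Every bond survives this step, and start and end share the same drawing: `C(F)(F)(c1cc(C(NCC(NC2CC[N:6]([C@@H:8]3[CH2:5][C@H:1]([c:2]4[cH:4]cccc4)[CH2:3][CH2:7][CH2:9]3)CC2)=O)=O)ccc1)F`. The source of geometries and energies is OrbMol v2, which is a neural network potential. The moving ring runs C8-C9-C7-C3-C1-C5 and closes through the bond C5-C8. What happens here is a cyclohexane ring passing out of its chair. C8 carries N6, the nitrogen of a piperidine ring, and the piperidine carbon opposite N6 bears a long chain: an amide, a methylene, a second amide and finally a benzene ring with a trifluoromethyl group. C1 carries a phenyl ring through the bond C1-C2, and C4 is a phenyl carbon beside C2. The methylene C5 lies between the substituted carbons C8 and C1, while C3, C7 and C9 are methylenes with no substituent. The drawing leaves several matters open. How do the piperidine and the phenyl ring stand on the ring at the start? What shape does the ring reach at the end of the step? Does the phenyl ring stay still while the ring moves? How much energy does the passage take, and where does the step end? The potential approximates ωB97M-V with def2-TZVPD. N6 on C8 is equatorial and C2 on C1 is equatorial in the starting chair. A chair stands at the start and a twist-boat at the end, and a turn about C1-C2 comes with the motion. At the top the total pucker of the ring comes to 0.60 Å; it is 0.58 Å in the chair and 0.80 Å in the twist-boat. Gas-phase electronic energy is meant, counted from the first minimum, except where stated. The step demands a climb of 11.6 kcal/mol in electronic energy to the saddle point. The barrier is that of one initial conformer. The thermal treatment gives 11.6 kcal/mol as the free energy of activation at 298 K (low modes after Grimme). The step ends 6.0 kcal/mol above its start in electronic energy, and in free energy at 298 K the end lies at 6.3 kcal/mol against the start. The profile also contains a barrier of 5.6 kcal/mol in electronic energy for the way back. This is the first leg of a ring inversion; the way on to the other chair was not computed.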